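Notes to self on the ring contraction of `Cc1cnn(O)c1N`, with labels `C[c:3]1[cH:5][n:8][n:4](O)[c:2]1N`.

Start with who sits where. The reactant is a five-membered ring made of C2, C3, C5, N8 and N4. C2 carries the amino group, C3 the methyl group, C5 a single hydrogen, and N4 the hydroxy group. N8 has no substituent outside the ring; its neighbours are C5 and N4. C2 lies between C3 and N4, so C2 and N8 are both attached to N4 while having no bond to each other.

The product is `C[C:3]1=[CH:5][N:8]2[C:2]1(N)[N:4]2O`. Here C2-N8 forms, across the ring. That new bond makes C2, N4 and N8 into a small ring fused to a four-membered ring of C2, C3, C5 and N8. C2 now has four single bonds: to the amino nitrogen, C3, N4 and N8. In the product drawing the only double bond left is the one joining C3 and C5. At the saddle point the reacting atoms C2 and N8 form a ring of three atoms with the bridging nitrogen.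

All geometries, meaning the saddle point and the minima on either side, were optimised at B3LYP-D3(BJ)/def2-SVP; the other levels are single points on those structures.

Questions to keep open. How high is the climb for closing this bond across the ring? How much energy separates the two end minima? And how does each number move when the level changes?

Convention for these notes: what follows is electronic energy at B3LYP-D3(BJ)/def2-SVP in the gas phase wherever nothing else is named, with each barrier counted from the minimum at the reactant end of the path.

For the climb the calculation gives an 82.8 kcal/mol barrier in electronic energy above the minimum at the reactant end of the path at B3LYP-D3(BJ)/def2-SVP in the gas phase. Between the ends it gives a 71.9 kcal/mol reaction energy in electronic energy between the minima at the two ends of the path at B3LYP-D3(BJ)/def2-SVP in the gas phase.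

Next, the same method with the dispersion term left out. The calculation gives an 82.2 kcal/mol barrier in electronic energy above the minimum at the reactant end of the path at B3LYP/def2-SVP//B3LYP-D3(BJ)/def2-SVP in the gas phase. As for the shift, going from B3LYP-D3(BJ)/def2-SVP to B3LYP/def2-SVP//B3LYP-D3(BJ)/def2-SVP, in electronic energy in the gas phase, moves the barrier, counted from the minimum at the reactant end of the path, by 0.6 kcal/mol, which counts as about the same. The ends are separated by a 71.1 kcal/mol reaction energy in electronic energy between the minima at the two ends of the path at B3LYP/def2-SVP//B3LYP-D3(BJ)/def2-SVP in the gas phase.

Then the remaining level. Here the calculation gives a 77.2 kcal/mol barrier in electronic energy above the minimum at the reactant end of the path at ωB97M-V/def2-TZVP//B3LYP-D3(BJ)/def2-SVP in the gas phase, and for the ends a 64.5 kcal/mol reaction energy in electronic energy between the minima at the two ends of the path at ωB97M-V/def2-TZVP//B3LYP-D3(BJ)/def2-SVP in the gas phase. As for the shift in the climb, going from B3LYP-D3(BJ)/def2-SVP to ωB97M-V/def2-TZVP//B3LYP-D3(BJ)/def2-SVP, in electronic energy in the gas phase, lowers the barrier, counted from the minimum at the reactant end of the path, by 5.5 kcal/mol.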